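`C[C:1](=[O:4])/[CH:2]=[CH:8]\[O:3][C:9](=O)c1cc(F)cc(F)c1`

The bond O4-C9 forms. The bond O3-C9 breaks. Drawn in full, the reaction is `C[C:1](=[O:4])/[CH:2]=[CH:8]\[O:3][C:9](=O)c1cc(F)cc(F)c1>>C/[C:1]([O:4][C:9](=O)c1cc(F)cc(F)c1)=[CH:2]/[CH:8]=[O:3]`. The step drawn here, read from left to right, is a 1,5-shift of an acyl group between the two oxygens of an enol ester of a 1,3-dicarbonyl compound.

The reactant is a single neutral molecule, and the product is an isomer of it. O4 is a ketone oxygen, double-bonded to C1, and C1 also bears a methyl group and C2. C2 carries one hydrogen and is double-bonded to C8, which carries one hydrogen and is single-bonded to the enol oxygen O3. As drawn, C1 and O3 lie cis across the double bond between C2 and C8. O3 is bonded in turn to the ester carbon C9. C9 carries a carbonyl oxygen and a phenyl ring of six carbons, and that ring has two fluorine atoms, each meta to the ring carbon bonded to C9. The carbonyl oxygen on C9, the phenyl ring, the methyl group and the hydrogens on C2 and C8 take no part in the bond changes as drawn.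

The drawn structures also differ in the order of four other bonds. C1-C2 rises to a double bond, and C8-O3 rises to a double bond. O4-C1 drops to a single bond, and C2-C8 drops to a single bond.

What is new in the product is an aldehyde at C8, with O3 as its carbonyl oxygen, and an enol ester at O4, which now bears C9. As drawn, O4 and C8 lie cis across the double bond between C1 and C2.

B3LYP-D3(BJ)/def2-SVP, gas phase, for energies, geometries and harmonic frequencies alike; in this class one molecule passes through the saddle point, and both barriers count from the reactant at its lowest located minimum. Zero-point energy is what a molecule's vibrations keep at absolute zero; a barrier takes in its change from starting point to saddle point. In electronic energy 18.7 kcal/mol, with zero-point energy 17.7 kcal/mol: this reaction's correction comes to -1.0 kcal/mol. Over 213 counted reactions of the class: a median of -0.5 kcal/mol, -0.9 kcal/mol to -0.3 kcal/mol for four in five. What to try on a further reaction of the class: take off 0.5 kcal/mol, allow a margin of 0.4 kcal/mol; at least four cases in five stayed inside that. Here: 18.7 kcal/mol less 0.5 kcal/mol leaves 18.2 kcal/mol, against 17.7 kcal/mol computed: 0.5 kcal/mol apart, outside the margin.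

How often such an estimate holds was counted on some computed cases of the class; for further cases it may hold less often.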